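Which bonds are new and which are gone in the step `N#CCS[C:5]([O:6][CH2:7][CH:8]=[CH2:9])=[S:2]>>N#CCS[C:5](=[O:6])[S:2][CH2:9][CH:8]=[CH2:7]`, and how is its reaction energy to be corrected?

As drawn, from left to right, this step is a [3,3] rearrangement of an O-allylic thiono compound to the S-allylic thiolo compound, drawn as one step.

On the left stands a dithiocarbonate. Its oxygen O6 carries an allyl group, attached through the methylene carbon C7; C8 is the middle carbon of that group, and the terminal methylene carbon C9 is doubly bonded to C8. S2 is the thione sulfur, a terminal atom on C5. C5 also bears a second sulfur, and that sulfur carries the cyanomethyl group. The three allyl carbons C7, C8 and C9 carry hydrogens as their sole substituents.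

On the right stands an isomer, also a dithiocarbonate. Here O6 is the carbonyl oxygen on C5, and the allyl group sits on S2, attached through C9, with C7 as its terminal methylene carbon.

The new bond on the product side is S2-C9, and the bond that is gone is O6-C7. C5-O6 rises to a double bond, and S2-C5 drops to a single bond. Within the allyl unit, C7-C8 rises to a double bond, and C8-C9 drops to a single bond. All of these changes belong to the same step.

The geometries, the harmonic frequencies and the energies all come from one level, B3LYP-D3(BJ)/def2-SVP in the gas phase; throughout this class one molecule becomes another; the two reaction energies told here are taken between the reactant and the product, each at its lowest located minimum, as the product side's energy less the reactant side's; each species counts as an ideal gas at 1 atm, 298.15 K. For this step the calculation gives a reaction energy of -13.1 kcal/mol in electronic energy and of -14.8 kcal/mol in free energy: its correction is -1.7 kcal/mol. -1.1 kcal/mol is the entropy term by itself: with the count of molecules unchanged, translation carries over and rotation nearly so; beside the entropy term stands -0.6 kcal/mol of zero-point energy and thermal enthalpy. Leaving the class aside and counting all 14,077 computed steps in which one molecule becomes another, none larger than 26 non-hydrogen atoms, around a median of 0.0 kcal/mol, four in five of the corrections lie from -1.7 kcal/mol to +2.8 kcal/mol; where no class is known, nothing is added to the electronic reaction energy; keep a margin of 2.8 kcal/mol. For the 344 steps counted in this class alone the correction has a median of -1.0 kcal/mol and spans -1.8 kcal/mol to -0.2 kcal/mol in four cases of five; this step lies inside that range. With the class known, take 1.0 kcal/mol off a further step's electronic reaction energy to get the one in free energy, with a margin of 0.8 kcal/mol, as far as that range reaches from the median; both margins are on the correction between the two kinds of energy, neither on the level's own error. This step by the coarser rule: -13.1 kcal/mol unchanged, against -14.8 kcal/mol from the calculation, a gap of 1.7 kcal/mol, inside that rule's margin of 2.8 kcal/mol. With the class known, -13.1 kcal/mol less 1.0 kcal/mol comes to -14.1 kcal/mol, which leaves 0.7 kcal/mol to the computed -14.8 kcal/mol, inside the class's margin of 0.8 kcal/mol; on this step the class's rule is the closer of the two.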